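The bonds that this step has to make and break stand in `[H]/[N:2]=[C:4](\C)[C:3](=C)[CH:6]=O>>C=[C:3]=[C:4](C)[NH:2][CH:6]=O`: C6-N2 has to form and C3-C6 has to break. The steps of its class are taken from two public data sets and computed anew: those in which the same pattern of bonds between the same elements forms, breaks and changes in order. The reactant, `[H]/[N:2]=[C:4](\C)[C:3](=C)[CH:6]=O`, is an imine with a hydrogen on N2. Its imine carbon C4 bears a methyl group and is joined by a single bond to C3. C3 carries a terminal methylene group through a carbon-carbon double bond and, as its third substituent, a formyl group, whose carbon is C6. C6 bears one hydrogen and a doubly bonded oxygen. In the reactant, N2, C4, C3 and C6 make up an open chain, with N2 and C6 at its ends and no bond between them. The formyl group is what changes its place: C3-C6 breaks, and C6 takes up N2 in the new bond C6-N2, keeping its hydrogen and its oxygen. In the same step, C4-N2 drops to a single bond and C4-C3 rises to a double bond. At the saddle point the reacting atoms form a ring of four atoms. The double bond from C3 to the methylene carbon stands on both sides of the arrow, and the methyl group stays on C4. The product, `C=[C:3]=[C:4](C)[NH:2][CH:6]=O`, is a formamide whose nitrogen N2 now bears the formyl group, its hydrogen and C4. C3 has lost its substituent and stands between two double bonds, one to C4 and one to the methylene carbon; the new unit is an allene. Gas phase, electronic energies, barriers from the minimum at the reactant end of the path; the geometries come from B3LYP-D3(BJ)/def2-SVP. The barrier of this step: 51.4 kcal/mol at M06-2X/def2-TZVP; 51.3 kcal/mol at ωB97M-V/def2-TZVP; the move, -0.1 kcal/mol. The 282 steps of its class computed alike show -0.1 kcal/mol in the median for that change, eight of ten between -0.8 kcal/mol and +1.0 kcal/mol: this step lies inside that span. A small median move, -0.1 kcal/mol: what counts on a next step of this class computed alike is the allowance, 1.1 kcal/mol around the barrier at M06-2X/def2-TZVP with the median added: it held in eight of ten or more of these steps. For this step the sum is 51.3 kcal/mol and the barrier at ωB97M-V/def2-TZVP 51.3 kcal/mol: 0.0 kcal/mol apart, within the allowance; with nothing added the two barriers lie 0.1 kcal/mol apart; this step is itself among the 282 steps counted.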